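I read the drawing before anything else. The 4-pyridyl member is drawn as `C[B:8](C)[C:7](C)(C)[C:9](c1ccncc1)=[O:6]>>C[B:8](C)[O:6][C:9](c1ccncc1)=[C:7](C)C`. B8 carries two methyl groups and sits on C7. C7 carries two methyl groups as well and is bonded to the carbonyl carbon C9. C9 is double-bonded to O6 and bears the 4-pyridyl ring. The other member is `C[B:8](C)[C:7](C)(C)[C:9](=[O:6])CC#N`. There C9 bears a cyanomethyl group. Nothing else differs.

Now the bonds. B8-O6 forms and B8-C7 breaks. C7-C9 rises to a double bond and C9-O6 drops to a single bond. Boron moves from C7 to O6, and the varied group stands on the atom between them. C9 keeps its three neighbours.

What would the group on C9 do to the barrier? The forecaster pictured negative charge spread over O6 and C7 at the transition state. It reasoned that a group on C9 able to take up that charge should lower the barrier. The forecaster mistakenly judged that the electron-poor 4-pyridyl ring would conjugate with that charge, but a group on the middle carbon C9 is only cross-conjugated and cannot take up the charge by resonance. It argued that the same ring would also conjugate with the neutral ketone, and it judged the supposed gain at the transition state to be the stronger. The cyanomethyl group was thought to withdraw through bonds alone, with no conjugation to C9. The forecaster concluded that the 4-pyridyl member would have the lower barrier, and it guessed the gap as well.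

Unless the sentence names something else, read every energy as electronic energy at ωB97M-V/def2-TZVP on geometries from B3LYP-D3(BJ)/def2-SVP in the gas phase and every barrier as measured from the reactant at its lowest located minimum. The blind forecast that the 4-pyridyl member would have the lower barrier holds: the barrier in electronic energy above the reactant at its lowest located minimum at ωB97M-V/def2-TZVP//B3LYP-D3(BJ)/def2-SVP in the gas phase for the cyanomethyl member, 13.8 kcal/mol, is higher than that for the 4-pyridyl member, 9.9 kcal/mol. On the size of the gap, the blind forecast of 2.5 kcal/mol for the gap by which the 4-pyridyl member would lie below the other, both barriers taken in electronic energy above the reactant at its lowest located minimum at ωB97M-V/def2-TZVP//B3LYP-D3(BJ)/def2-SVP in the gas phase, came out 1.4 kcal/mol too small, which counts as a hit. With the group on C9 as the one change, the barrier in electronic energy above the reactant at its lowest located minimum at ωB97M-V/def2-TZVP//B3LYP-D3(BJ)/def2-SVP in the gas phase of the cyanomethyl member lies 3.9 kcal/mol above that of the 4-pyridyl member.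

Now I look at each transition state, bond by bond. The charges are IAO charges and the bond orders are of Wiberg's kind, in the IAO basis, at B3LYP-D3(BJ)/def2-SVP. O6 is the atom bonded to C9. I take B8-O6 now. The 4-pyridyl member has B8-O6 measuring 1.57 Å at the transition state of the 4-pyridyl member. The cyanomethyl member has B8-O6 measuring 1.60 Å at the transition state of the cyanomethyl member.

Then B8-C7, the bond that breaks, and the charges on the reacting atoms. The two members are about the same in the B8-C7 distance, the charge on B8, the charge on C7 and the charge on O6, all at the transition state. As for the place of the saddle point on the path, the transition state is central in both members.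

I turn to the end of the step. The 4-pyridyl member arrives at `CB(C)OC(=C(C)C)c1ccncc1` and the cyanomethyl member at `CB(C)OC(CC#N)=C(C)C`. The reaction energy in electronic energy between the reactant and the product, each at its lowest located minimum at ωB97M-V/def2-TZVP//B3LYP-D3(BJ)/def2-SVP in the gas phase for the 4-pyridyl member, -21.8 kcal/mol, is lower than that for the cyanomethyl member, -19.8 kcal/mol.

One final look at the two barriers. The barrier in electronic energy above the reactant at its lowest located minimum at B3LYP-D3(BJ)/def2-SVP in the gas phase for the 4-pyridyl member, 10.2 kcal/mol, is lower than that for the cyanomethyl member, 14.8 kcal/mol.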